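`Clc1ccc([N:9]=[N+:5]=[N-:6])cc1.CC(=O)O[CH:4]=[CH2:8]`

The ring in which the bonds change holds five atoms, N9, N5, N6, C8 and C4, and the reaction drawn for the acetoxy member shows them: `Clc1ccc([N:9]=[N+:5]=[N-:6])cc1.CC(=O)O[CH:4]=[CH2:8]>>CC(=O)O[C@H:4]1[N:9](c2ccc(Cl)cc2)[N:5]=[N:6][CH2:8]1`. The azide `[N-:6]=[N+:5]=[N:9]c1ccc(Cl)cc1` brings the chain N9, N5, N6, with the chlorophenyl ring on N9. The alkene partner brings C4 and C8. Two bonds form, N9-C4 and N6-C8, and they close the ring.

What separates the two members? The azide stays and the alkene partner is changed. In `[CH2:8]=[CH:4]OC(C)=O` an acetoxy group stands on C4, and in `[CH2:8]=[CH:4]C` a methyl group stands on C4. C8 is a methylene end in both. The group thus sits directly on an atom that takes a new bond, N9-C4. Does this one change move the barrier? Does it touch the two forming bonds, and does it touch the end of the step?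

How high is the barrier with each group? Energies are given in electronic energy at ωB97M-V/def2-TZVP//B3LYP-D3(BJ)/def2-SVP in the gas phase and a barrier is counted from the separated molecules, unless something else is named. In the calculation, from the methyl member to the acetoxy member the barrier in electronic energy above the separated molecules at ωB97M-V/def2-TZVP//B3LYP-D3(BJ)/def2-SVP in the gas phase goes down by 2.2 kcal/mol, from 18.9 kcal/mol to 16.7 kcal/mol.

What do the two transition states look like? The group stands on C4. The bond to look at now is N9-C4, and then N6-C8 at the methylene end. Bond orders are Wiberg bond orders in the IAO basis, at B3LYP-D3(BJ)/def2-SVP. The two members are about the same in the N9-C4 distance, the mean share of their change in bond order that the two forming bonds have made and the synchronicity, all at the transition state. For the bond at the methylene end, the optimised structures have an N6-C8 distance of 2.09 Å at the transition state of the methyl member and an N6-C8 distance of 2.06 Å at the transition state of the acetoxy member.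

How do the two new bonds stand against each other inside each member? N9-C4 at the transition state of the methyl member, 2.22 Å, is longer than N6-C8, 2.09 Å. Next, N9-C4 at the transition state of the acetoxy member, 2.20 Å, is longer than N6-C8, 2.06 Å.

And where on the path do the saddle points stand? The transition state is early in both members.

Where does the step end? Each product holds the closed ring of N9, N5, N6, C8 and C4, with the group still on C4. For that closure, the calculation has it that the reaction energy in electronic energy between the separate, relaxed molecules of the two sides at ωB97M-V/def2-TZVP//B3LYP-D3(BJ)/def2-SVP in the gas phase for the acetoxy member, -34.8 kcal/mol, is lower than that for the methyl member, -31.3 kcal/mol.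

How do the barriers read at the level used for the geometries? Computed there, the barrier in electronic energy above the separated molecules at B3LYP-D3(BJ)/def2-SVP in the gas phase for the methyl member, 12.6 kcal/mol, is higher than that for the acetoxy member, 10.3 kcal/mol.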